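Start with what sits on the atoms that react. In `[CH3:1][CH:8](O)[NH:2][CH:3](O)O` the nitrogen N2 carries one hydrogen and joins two carbons. On one side stands C3, with two hydroxyl groups and the hydrogen H3. On the other side stands C8, with one hydroxyl group, one hydrogen and the methyl carbon C1. C3 and C1 share no bond: N2 and C8 stand between them. Here is the reaction as drawn, with those labels in place: `O[CH:3](O)[NH:2][CH:8](O)[CH3:1]>>O[C-:3](O)/[NH+:2]=[CH:8]\O.[CH4:1]`. Its class: steps of two public data sets, computed anew, in which bonds between the same elements form, break and change their order in the same pattern.

What does the drawing ask of you? Go through the two sides label by label. Where is H3 on the right? It stands on C1, the carbon of methane, `[CH4:1]`. So C1-H3 forms and C3-H3 breaks. And what holds C1 to the chain on the left? That link is C8-C1, and C8-C1 breaks. One molecule gives two, then, and the same step exchanges a bond from C3 to hydrogen for a bond from C1 to hydrogen. How many bonds is that? One bond forms and two bonds break. The remaining change is C8-N2, which rises to a double bond.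

What about the three hydroxyl groups? Each stays on its carbon, and none of their bonds changes. The hydrogen on N2 stays too.

The other product is `O/[CH:8]=[NH+:2]\[C-:3](O)O`. New in it are the double bond between N2 and C8, a formal plus charge on N2, and a formal minus charge on C3, which bears two hydroxyl groups and N2 and has no hydrogen. The two formal charges cancel.

Counted from the minimum at the reactant end of the path: electronic energies, gas phase, geometries from B3LYP-D3(BJ)/def2-SVP throughout. Between B3LYP/def2-SVP and B3LYP-D3(BJ)/def2-SVP this step's barrier moves by -0.3 kcal/mol: from 79.5 kcal/mol to 79.2 kcal/mol. The class's own record, 48 steps computed alike: a median move of -0.2 kcal/mol, eight of ten from -0.7 kcal/mol to +0.2 kcal/mol: this step lies inside that span. Between B3LYP/def2-SVP and B3LYP-D3(BJ)/def2-SVP the class's median move is small, -0.2 kcal/mol: on a next step of this class computed alike it is the allowance that counts: 0.5 kcal/mol around the barrier at B3LYP/def2-SVP with the median added, as in eight of ten or more of these steps. For this step the sum is 79.3 kcal/mol and the barrier at B3LYP-D3(BJ)/def2-SVP 79.2 kcal/mol: 0.1 kcal/mol apart, within the allowance; with nothing added the two barriers lie 0.3 kcal/mol apart; this step is itself among the 48 steps counted. On the same geometries the more reliable ωB97M-V/def2-TZVP gives this step a barrier of 88.5 kcal/mol.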